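The bonds to be made are read from `CC[N+:3](=[CH2:6])[O-:8].FC(F)(F)[C:5]#[CH:1]>>CC[N:3]1[CH2:6][CH:1]=[C:5](C(F)(F)F)[O:8]1`: C6-C1 and O8-C5 are new, and no atom parts from a neighbour it holds on the left of the arrow.

The step drawn here, read from left to right, is a 1,3-dipolar cycloaddition of a nitrone to an alkyne.

Which atoms does the nitrone bring? In `CC[N+:3](=[CH2:6])[O-:8]` they stand in a row: C6, N3 and O8. C6 is a methylene end with two hydrogens, joined to N3 by a double bond. N3 bears the ethyl group and a formal positive charge. O8 is joined to N3 by a single bond and bears a formal negative charge.

Which atoms does the alkyne bring? In `FC(F)(F)[C:5]#[CH:1]` there are two, C1 and C5, joined by a triple bond. C1 bears one hydrogen. C5 bears the trifluoromethyl group. Neither carries a formal charge.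

Which end meets which? As drawn, the methylene carbon C6 bonds to C1, the carbon with the hydrogen. O8 bonds to C5, the carbon with the trifluoromethyl group.

What becomes of the bonds already there? C6-N3 drops to a single bond. C1-C5 drops to a double bond. N3-O8 is drawn as a single bond on both sides of the arrow.

What is new in `CC[N:3]1[CH2:6][CH:1]=[C:5](C(F)(F)F)[O:8]1`? A five-membered ring of N3, C6, C1, C5 and O8, closed by the two new bonds, and the formal charges are gone. C6 now bears two hydrogens and a bond to carbon, and the ring double bond joins C1, with its hydrogen, to C5, with its trifluoromethyl group and its oxygen.

Both barriers count from the separated molecules, at B3LYP-D3(BJ)/def2-SVP in the gas phase, with geometries and harmonic frequencies of that level; in this class two molecules meet at the saddle point. Vibrations keep half a quantum each even at absolute zero: the zero-point energy; its change on the way to the saddle point goes into the barrier. A correction of +1.2 kcal/mol leads from 3.3 kcal/mol in electronic energy to 4.5 kcal/mol with zero-point energy. Over 203 counted reactions of the class: a median of +1.1 kcal/mol, +0.8 kcal/mol to +1.4 kcal/mol for four in five. Adding 1.1 kcal/mol to the electronic barrier of each of these reactions gave the one with zero-point energy to within 0.3 kcal/mol in at least four cases in five: the margin to keep. Here: 4.4 kcal/mol by the sum, 4.5 kcal/mol by the calculation: 0.1 kcal/mol apart, inside the margin.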